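`C[C:4]([CH3:6])=[CH:7][CH-:9][N+:8]#[C:5]C(F)F`

Notes for later, starting with the groups at the reacting atoms. C5 is the nitrile carbon and carries a difluoromethyl group; C6 is a methyl carbon on C4, and C4 carries a second methyl group as well. The step as drawn: `C[C:4]([CH3:6])=[CH:7][CH-:9][N+:8]#[C:5]C(F)F>>C[C:4](=[CH2:6])/[CH:7]=[CH:9]\[N:8]=[CH:5]\C(F)F`. The step drawn here, read from left to right, is a [1,6] shift of hydrogen from a methyl group, cis to the dipole on the far carbon of the vinyl group, to the nitrile carbon of a C-vinyl nitrile ylide, giving a 2-azatriene.

On the left stands the ylide, an open chain that is neutral overall, with a formal negative charge on C9 and a formal positive charge on N8, which is triply bonded to C5. On the right stands the azatriene, an open chain with no formal charges, in which three double bonds alternate with single bonds along C6, C4, C7, C9, N8 and C5. The new bond on the product side is C5-H6, and the bond that is gone is C6-H6. C5 now bears the former H6, and its triple bond to nitrogen is drawn as a double bond. C6 becomes a terminal methylene carbon: C4-C6 rises to a double bond, and C4-C7 drops to a single bond. C7-C9 rises to a double bond, with C4 and N8 drawn cis across it. Across the new nitrogen-carbon double bond, C9 and the difluoromethyl carbon are drawn trans.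

A single level serves throughout, B3LYP-D3(BJ)/def2-SVP in the gas phase, for geometries and harmonic frequencies too; for both reaction energies the reactant side's energy is taken off the product side's: a difference between the reactant and the product, each at its lowest located minimum; throughout this class one molecule becomes another; free energies are for ideal gases at 298.15 K, each species at 1 atm; the entropy term of a correction is minus that temperature times the change of entropy, so a loss of entropy gives it a plus sign. For this step the calculation gives a reaction energy of -23.2 kcal/mol in electronic energy and of -21.4 kcal/mol in free energy: its correction is +1.8 kcal/mol. As many molecules come out as went in, so free motion is neither won nor lost to speak of: the entropy term alone comes to +1.2 kcal/mol; zero-point energy and thermal enthalpy make up the other +0.6 kcal/mol of the correction. Taking every class together, over 17,607 computed steps in which one molecule becomes another, none larger than 26 non-hydrogen atoms, the median of the corrections is +0.1 kcal/mol and four in five fall between -1.6 kcal/mol and +3.1 kcal/mol; for a step whose class is not counted, that gives the rule by the count of molecules: the electronic reaction energy as it stands, margin 3.0 kcal/mol. In this class by itself 166 steps are counted: a median correction of +2.2 kcal/mol, with four in five from +1.3 kcal/mol to +3.2 kcal/mol; this step's own correction lies inside that range. To estimate the reaction energy in free energy of a further step of this class, add 2.2 kcal/mol to its electronic reaction energy and allow a margin of 1.0 kcal/mol, which is that range's greatest distance from the median and holds at least four in five of the counted corrections; a margin here is on the correction alone, not on the reaction energy's own accuracy. This step by the count of molecules: -23.2 kcal/mol unchanged, against -21.4 kcal/mol from the calculation, a gap of 1.8 kcal/mol, inside the count's margin of 3.0 kcal/mol. The class's rule yields -23.2 kcal/mol plus 2.2 kcal/mol, that is -21.0 kcal/mol, and leaves 0.4 kcal/mol to the computed -21.4 kcal/mol: inside the class's margin of 1.0 kcal/mol; of the two the class's rule lands nearer.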